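`C[C:2]1=[C:7](C)[C@H:8](Cl)[C:6]1=O>>C[C:2](/[C:7](C)=[CH:8]\Cl)=[C:6]=O`

`C[C:2]1=[C:7](C)[C@@H:8](C(F)(F)F)[C:6]1=O>>C[C:2](/[C:7](C)=[CH:8]\C(F)(F)F)=[C:6]=O`

Taken from left to right as drawn, the one reaction is an electrocyclic ring opening of a cyclobutenone to a vinylketene and so is the other.

The single change from the chloro member to the trifluoromethyl member is the group on C8: a chlorine atom in the one, a trifluoromethyl group in the other. On the left-hand side of each member stands a four-membered ring holding a ketone carbonyl and a carbon-carbon double bond. The ring atoms run C2, C7, C8, C6 and back to C2. C6 is the carbonyl carbon, the ring double bond joins C2 and C7, and C8 is the saturated ring carbon, bearing one hydrogen and the changed group. On the right-hand side of each member stands an open chain: C6 is now a ketene carbon, doubly bonded to its oxygen and to C2, and C2 is attached to an alkene that ends in C8. The bond changes are shared by both members. C6-C8 breaks, which opens the ring. C2-C7 drops to a single bond. C6-C2 rises to a double bond, and C7-C8 rises to a double bond. On each side the changed group sits directly on C8, an end of both the broken bond C6-C8 and the new double bond C7-C8.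

Which member has the lower, that is the more negative, reaction energy is said only for differences above 1.0 kcal/mol; right-hand side less left-hand side, taken between the reactant and the product, each at its lowest located minimum: that is either member's reaction energy; the level B3LYP-D3(BJ)/def2-SVP and the gas phase are common to the four reaction energies; the same structures, optimised at B3LYP-D3(BJ)/def2-SVP, are used for both kinds of energy, and the harmonic frequencies come from that level; the conditions behind a free energy are an ideal gas at 1 atm for each molecule, and 298.15 K.

In electronic energy, 4.1 kcal/mol is computed as the reaction energy of the chloro member, 6.3 kcal/mol as that of the trifluoromethyl member; the difference comes to 2.2 kcal/mol, and the lower value belongs to the chloro member.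

Taken in free energy, the reaction energy is 3.6 kcal/mol in the chloro member's case and 6.0 kcal/mol in the trifluoromethyl member's, so that the chloro member lies 2.4 kcal/mol lower.

The difference, the trifluoromethyl member's reaction energy less the chloro member's, is itself a reaction energy: that of a formal exchange, the trifluoromethyl member's reaction run forwards and the chloro member's run backwards.

The shifts from electronic energy to free energy are -0.5 kcal/mol (the chloro member) and -0.3 kcal/mol (the trifluoromethyl member); that takes the difference from +2.2 kcal/mol to +2.4 kcal/mol: a change of 0.2 kcal/mol.

Within the class (275 counted pairs from 256 reactions), signs aside, the median is 2.0 kcal/mol for a reaction energy's shift and 0.5 kcal/mol for a difference's change, and 1.0 kcal/mol bounds the change in eight pairs out of ten; for the 198 pairs that can be ranked in electronic energy, the ranking in free energy is the same in 188, reversed in none and too close to call in 10; this pair is part of that count.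

For one more pair from the class, no correction is applied: the difference in electronic energy is taken over in free energy, and eight times out of ten that misses by 1.0 kcal/mol or less; the lower member stays the lower in 188 of 198 pairs that can be ranked; single reaction energies are shifted at least twice as much, 2.0 kcal/mol against 0.5 kcal/mol in the median; the 1.0 kcal/mol reflects how the differences scatter, not how accurate the harmonic treatment is.

Carried over unchanged, this pair's difference would be off by 0.2 kcal/mol, within the 1.0 kcal/mol allowed; and the chloro member keeps the lower reaction energy from electronic energy to free energy.

How often such an estimate holds was counted on some computed cases of the class; for further cases it may hold less often.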